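What does a reader who has only the drawings notice at once? The forecaster thought of a four-centre exchange between a water molecule and a ketone that carries an imine next door. The reaction as drawn is `[H]/N=[C:4](\C)[C:8](=O)C#C.[OH2:1]>>[H]/N=[CH:4]\C.C#C[C:8](=O)[OH:1]`. The reactants are `[H]/N=[C:4](\C)[C:8](=O)C#C` and `[OH2:1]`, and the products are `[H]/N=[CH:4]\C` and `C#C[C:8](=O)[OH:1]`. Four bonds change between the two drawings. C8-O1 forms and C4-H1 forms. O1-H1 breaks and C4-C8 breaks. The reacting atoms C4, C8, O1 and H1 form a ring of four atoms at the saddle point.

How high should such a barrier be? The forecaster reasoned that adding a single water molecule through four centres would be costly, since it judged the oxygen-hydrogen bond strong and the overlap poor. It reasoned that this case should be costlier than an ordinary one, because the hydrogen would go to a carbon and a full carbon-carbon single bond would have to be given up. The forecaster thought that the alkynyl group and the imine nitrogen might help somewhat, but it expected neither to change the cost by a great deal. The forecaster concluded that the barrier should be high.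

What should the ring look like? The forecaster pictured the oxygen close to the ketone carbon, with the new carbon-oxygen bond longer than a finished one. It expected the hydrogen to sit between the oxygen and the imine carbon, so that the oxygen-hydrogen bond would be stretched. The forecaster judged that all four changes would be partial, and it guessed a central transition state.

Before any figure can be weighed, one has to know where it comes from.

The RGD1 data set gives the saddle point and the energies: electronic energies at B3LYP-D3/TZVP in the gas phase, each side as the set optimised it, each molecule on its own. Ours, on the set's geometries, are the bond orders (Wiberg, IAO basis) and the IAO charges, at B3LYP-D3(BJ)/def2-SVP. The set assigned the saddle point to this reaction with a trained classifier, and it reports no path followed from it at a DFT level.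

The first thing to know is the geometry of the ring, bond by bond. On the oxygen's approach to the ketone carbon, the optimised saddle point has C8-O1 at 1.77 Å at the transition state. On that distance: the forecast of 1.62 Å for C8-O1 was 0.15 Å too short, which counts as a hit. What of the bond inside the water molecule? The same structure shows O1-H1 at 1.19 Å. The forecast of 1.28 Å for O1-H1 was 0.09 Å too long, which counts as a hit. The other two sides of the ring complete the geometry, with C4-H1 at 1.44 Å and C4-C8 at 2.18 Å.

Lengths alone do not say how much bonding is there. What has to be known next is the bond order on each side of the ring. For the two forming bonds, the bond order of C8-O1 at the transition state, 0.50, is larger than that of C4-H1, 0.34. For the two breaking bonds, the bond order of O1-H1 at the transition state, 0.43, is larger than that of C4-C8, 0.29.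

How far has each of the four bonds changed? For the forming pair, C8-O1 has made 45% of its change in bond order at the transition state, and C4-H1 has made 37% of its change in bond order. For the breaking pair, O1-H1 has made 52% of its change in bond order, and C4-C8 has made 69% of its change in bond order. Two of these shares can be set against the carbon-carbon bond: at the transition state, C4-H1 is less advanced than C4-C8, and C4-C8 is further along than O1-H1 at the transition state. How evenly are the four changes spread? The bond orders yield a synchronicity of 0.88 at the transition state. And where does the whole ring stand? Here on average the four forming and breaking bonds stand at 51% of their change in bond order at the transition state. As to the look of the saddle point, the blind forecast that the transition state would be central holds: this is a central transition state.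

The energies remain. What separates the two sides of the equation? The data set's energies give a reaction energy that comes to -7.0 kcal/mol. What would the back reaction have to surmount? For that direction the calculation finds a reverse barrier of 75.7 kcal/mol above the separate products. And the forward climb, the quantity asked about from the beginning? It comes out as a barrier of 68.7 kcal/mol above the separate reactants. On this height, the blind forecast of 57.0 kcal/mol for the barrier was 11.7 kcal/mol too low.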